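Look at the step as drawn: `COc1cccc[n:8]1.C1C[CH:2]([Cl:7])C1>>COc1cccc[n+:8]1[CH:2]1CCC1.[Cl-:7]`. Take the left side. In `COc1cccc[n:8]1`, N8 is a member of a six-membered ring, and the ring carbon next to it carries the methoxy group. In `[Cl:7][CH:2]1CCC1`, C2 is a member of a four-membered carbon ring and holds Cl7 and one hydrogen. Both molecules are neutral. On the right, N8 carries a positive charge and the four-membered ring, and chloride stands alone. So N8-C2 forms and C2-Cl7 breaks. As drawn, from left to right, this step is a Menshutkin-type alkylation of an azine at nitrogen by an alkyl halide.

How high is the barrier between these two sides? Which number do you quote, given that one saddle point can carry several correct ones? And from which zero do you count?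

Fix the convention, then: barriers are counted from the separated molecules; unless something else is named they are given in electronic energy, in a conductor-like polarizable continuum model of acetonitrile, at ωB97M-V/def2-TZVP//B3LYP-D3(BJ)/ma-def2-SVP (with p functions on hydrogen); the geometries were optimised in that medium too. Start with the bare electronic energy, where the calculation gives a barrier of 26.8 kcal/mol in electronic energy above the separated molecules at ωB97M-V/def2-TZVP//B3LYP-D3(BJ)/ma-def2-SVP (with p functions on hydrogen) in a conductor-like polarizable continuum model of acetonitrile. Next comes a barrier of 26.4 kcal/mol in electronic energy with zero-point energy above the separated molecules at ωB97M-V/def2-TZVP//B3LYP-D3(BJ)/ma-def2-SVP (with p functions on hydrogen) in a conductor-like polarizable continuum model of acetonitrile. What is the enthalpy of activation? It is the heat taken up at constant pressure in passing from the reactants to the saddle point. The saddle point here has a barrier of 26.8 kcal/mol in enthalpy above the separated molecules at ωB97M-V/def2-TZVP//B3LYP-D3(BJ)/ma-def2-SVP (with p functions on hydrogen) in a conductor-like polarizable continuum model of acetonitrile. Now turn to free energy, and you find a barrier of 37.0 kcal/mol in free energy (harmonic, 1 atm) above the separated molecules at ωB97M-V/def2-TZVP//B3LYP-D3(BJ)/ma-def2-SVP (with p functions on hydrogen) in a conductor-like polarizable continuum model of acetonitrile. Does the handling of the low modes count? Handled the other way, they give a barrier of 38.7 kcal/mol in free energy (low modes after Grimme, 1 atm) above the separated molecules at ωB97M-V/def2-TZVP//B3LYP-D3(BJ)/ma-def2-SVP (with p functions on hydrogen) in a conductor-like polarizable continuum model of acetonitrile. And the standard state? Stay with the harmonic modes and change it, and you arrive at a barrier of 35.1 kcal/mol in free energy (harmonic, 1 M) above the separated molecules at ωB97M-V/def2-TZVP//B3LYP-D3(BJ)/ma-def2-SVP (with p functions on hydrogen) in a conductor-like polarizable continuum model of acetonitrile. Do the same with the low-mode handling and you arrive at a barrier of 36.8 kcal/mol in free energy (low modes after Grimme, 1 M) above the separated molecules at ωB97M-V/def2-TZVP//B3LYP-D3(BJ)/ma-def2-SVP (with p functions on hydrogen) in a conductor-like polarizable continuum model of acetonitrile.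

Every one of those counts began at the separated molecules. Where else can you begin? The two partners also form a complex. From that complex, the electronic energy gives a barrier of 29.9 kcal/mol in electronic energy above the complex of the two partners at ωB97M-V/def2-TZVP//B3LYP-D3(BJ)/ma-def2-SVP (with p functions on hydrogen) in a conductor-like polarizable continuum model of acetonitrile. The free energy from the same complex comes to a barrier of 30.4 kcal/mol in free energy (harmonic, 1 atm) above the complex of the two partners at ωB97M-V/def2-TZVP//B3LYP-D3(BJ)/ma-def2-SVP (with p functions on hydrogen) in a conductor-like polarizable continuum model of acetonitrile. With the low modes handled the other way, you have a barrier of 29.4 kcal/mol in free energy (low modes after Grimme, 1 atm) above the complex of the two partners at ωB97M-V/def2-TZVP//B3LYP-D3(BJ)/ma-def2-SVP (with p functions on hydrogen) in a conductor-like polarizable continuum model of acetonitrile. How far apart do the two zeros lie? Counted from the complex of the two partners the barrier in electronic energy at B3LYP-D3(BJ)/ma-def2-SVP (with p functions on hydrogen) in a conductor-like polarizable continuum model of acetonitrile is 3.8 kcal/mol higher than counted from the separated molecules. One caution: in a basis of this size each partner borrows the other's basis functions once the two are close, which lowers the complex and the transition state by a few kcal/mol against the separated molecules (basis-set superposition).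

Where does the step lead? The path has a reaction energy of -17.1 kcal/mol in electronic energy between the minima at the two ends of the path at B3LYP-D3(BJ)/ma-def2-SVP (with p functions on hydrogen) in a conductor-like polarizable continuum model of acetonitrile. The step shows a reaction energy of -9.3 kcal/mol in electronic energy between the minima at the two ends of the path at ωB97M-V/def2-TZVP//B3LYP-D3(BJ)/ma-def2-SVP (with p functions on hydrogen) in a conductor-like polarizable continuum model of acetonitrile.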